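As drawn, the dipole `C/[N:2]=[N+:7](\C)[N-:9]C1CC1` carries a methyl group on N2, a methyl group on the middle atom N7 and a cyclopropyl group on the terminal atom N9. Its partner is the alkene `[CH:4]1=[CH:6]C1`, a three-membered ring whose double bond joins C4 and C6. The reaction as drawn is `C/[N:2]=[N+:7](\C)[N-:9]C1CC1.C1[CH:6]=[CH:4]1>>C[N:2]1[N:7](C)[N:9](C2CC2)[C@H:4]2C[C@@H:6]12`: two bonds form, N2-C6 and N9-C4, and a ring of five atoms closes, fused to the three-membered ring. In the product as drawn, N9 keeps its group and is bonded to N7 and C4, while N2 is bonded to N7 and C6. The other member differs in one place: in `C/[N:2]=[N+:7](\C)[N-:9]C` the group on N9 is a methyl group. The change sits on N9, an atom that gains a bond.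

The forecaster reasoned that both groups would act as saturated carbon donors. It expected the bent ring bonds of the cyclopropyl group to donate a little extra into N9. That donation should steady the dipole at rest and should also push up its filled frontier orbital. The forecaster judged that these two effects would largely cancel. The cyclopropyl group was thought to ask for a bit more room as N9 pyramidalised on the way to the product. The forecaster concluded that the two barriers would be essentially equal, with the methyl member very slightly the lower.

The level is ωB97M-V/def2-TZVP//B3LYP-D3(BJ)/def2-SVP in the gas phase and the energies are given in electronic energy, unless something else is named; a barrier is counted from the separated molecules. The blind forecast that the two barriers would come out about the same does not hold: the barrier in electronic energy above the separated molecules at ωB97M-V/def2-TZVP//B3LYP-D3(BJ)/def2-SVP in the gas phase for the methyl member, 12.7 kcal/mol, is higher than that for the cyclopropyl member, 10.0 kcal/mol. As to the size of the separation, the blind forecast of 0.6 kcal/mol for the gap between the two barriers in electronic energy above the separated molecules at ωB97M-V/def2-TZVP//B3LYP-D3(BJ)/def2-SVP in the gas phase came out 2.1 kcal/mol too small. Read from the methyl member to the cyclopropyl member, the barrier in electronic energy above the separated molecules at ωB97M-V/def2-TZVP//B3LYP-D3(BJ)/def2-SVP in the gas phase of the cyclopropyl member lies 2.7 kcal/mol below that of the methyl member.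

The next place to look is each transition state. There, bond orders are Wiberg bond orders in the IAO basis and charges are IAO charges, at B3LYP-D3(BJ)/def2-SVP. The varied group stands on N9. The bond to ask about next is N9-C4, and beside it N2-C6, the other new bond of the ring. On the position along the path, the transition state is early in both members. Going through the new bonds and the atoms that carry them, the two members are about the same in the share of its change in bond order that N2-C6 has made, the share of its change in bond order that N9-C4 has made, the charge on N2, the charge on N9, the charge on C6 and the charge on C4, all at the transition state. For the methyl member on its own, at the transition state of the methyl member, N2-C6 and N9-C4 are about equally far along.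

Where the step ends is the remaining question for the two products. The reaction energy in electronic energy between the separate, relaxed molecules of the two sides at ωB97M-V/def2-TZVP//B3LYP-D3(BJ)/def2-SVP in the gas phase for the methyl member, -58.9 kcal/mol, and that for the cyclopropyl member, -59.4 kcal/mol, are about the same. A second comparison of the two barriers closes the account, and in it the barrier in electronic energy above the separated molecules at B3LYP-D3(BJ)/def2-SVP in the gas phase for the cyclopropyl member, 5.6 kcal/mol, is lower than that for the methyl member, 8.4 kcal/mol.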